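`CC[C:2]#[N+:7][CH2-:4].CCOC(=O)[C:9]#[CH:3]`

The forecaster thought of the negative charge on C4 when it saw `CC[C:2]#[N+:7][CH2-:4].CCOC(=O)[C:9]#[CH:3]>>CCOC(=O)[C:9]1=[CH:3][CH2:4][N:7]=[C:2]1CC`. The step drawn here, read from left to right, is a 1,3-dipolar cycloaddition of a nitrile ylide to an alkyne. Partner A is `[CH2-:4][N+:7]#[C:2]CC`, which bears C2, C4 and N7, and partner B is `[CH:3]#[C:9]C(=O)OCC`, which bears C3 and C9.

A chemist starts with the drawing. In partner A, C4 carries the negative charge, N7 carries the positive charge and C2 carries the ethyl group. In partner B, C9 carries the ester group and C3 carries a hydrogen. Two bonds form, C2-C9 and C4-C3. The product is a five-membered ring. The triple bond between C9 and C3 ends as a double bond in that ring, and so does the triple bond between C2 and N7. C4 ends as a ring methylene group between C3 and N7.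

The forecaster reasoned that C4 should be the nucleophilic end of partner A. It argued that the ester group would make the alkyne electron-poor. The forecaster judged that C3 should be the carbon open to attack. It concluded that the frontier orbital gap should be small and that the barrier from the complex should be low. A low barrier on the way to a strongly exothermic ring closure should mean an early transition state with long forming bonds. The forecaster pictured C4-C3 as the short contact of the pair and C2-C9 as the long one.

Now to the calculation. Along the path the bonds change in one stage. Any talk of height needs a convention, and here it is: energies are given in electronic energy at ωB97M-V/def2-TZVP//B3LYP-D3(BJ)/def2-SVP in the gas phase and a barrier is counted from the complex of the two partners, unless something else is named. Keeping the structures of the saddle point and of the minima on both sides as B3LYP-D3(BJ)/def2-SVP gave them, the barrier in electronic energy above the complex of the two partners in the gas phase is 4.3 kcal/mol at B3LYP-D3(BJ)/def2-SVP, 4.0 kcal/mol at B3LYP-D3(BJ)/def2-TZVP, 5.3 kcal/mol at M06-2X/6-311+G(d,p), 5.4 kcal/mol at M06-2X/def2-TZVP and 5.5 kcal/mol at ωB97M-V/def2-TZVP. The blind forecast of 6.0 kcal/mol for the barrier in electronic energy above the complex of the two partners at ωB97M-V/def2-TZVP//B3LYP-D3(BJ)/def2-SVP in the gas phase lies 0.5 kcal/mol over the calculated value and counts as a hit.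

The other end of the energy story is the finished ring. The whole step comes to a reaction energy of -98.9 kcal/mol at ωB97M-V/def2-TZVP//B3LYP-D3(BJ)/def2-SVP in the gas phase, in electronic energy, between the minima at the two ends of the path.

What does it cost to bend each partner into its shape at the saddle point? The electronic distortion energy of partner A at B3LYP-D3(BJ)/def2-SVP in the gas phase, 8.6 kcal/mol, is larger than that of partner B, 3.9 kcal/mol. Opposite that cost stands an electronic interaction energy of -14.9 kcal/mol between the two distorted partners at the transition state at B3LYP-D3(BJ)/def2-SVP in the gas phase.

The frontier orbitals are the next stop for anyone used to reading reactivity off a drawing. Partner A has the HOMO of partner A at -5.3 eV at B3LYP-D3(BJ)/def2-SVP and the LUMO of partner A at -0.1 eV at B3LYP-D3(BJ)/def2-SVP. Partner B has the HOMO of partner B at -7.8 eV at B3LYP-D3(BJ)/def2-SVP and the LUMO of partner B at -1.4 eV at B3LYP-D3(BJ)/def2-SVP. Pairing them across the two molecules, the gap from the HOMO of partner A to the LUMO of partner B at B3LYP-D3(BJ)/def2-SVP, 3.9 eV, is smaller than the gap from the HOMO of partner B to the LUMO of partner A at B3LYP-D3(BJ)/def2-SVP, 7.7 eV.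

How much charge crosses between the molecules on the way up? One definition comes in here: the bond orders are of Wiberg's kind, in the IAO basis and the charges are IAO charges, at B3LYP-D3(BJ)/def2-SVP. Partner A has given up 0.19 e of charge at the transition state, and partner B has taken up 0.19 e of charge at the transition state.

Now the geometry of the saddle point, one new contact at a time. The optimised structure has C4-C3 at 2.48 Å at the transition state. The forecast of 2.20 Å for C4-C3 is 0.28 Å shorter than the calculated value. The contact on the ester side comes out as C2-C9 at 2.55 Å. The forecast of 2.80 Å for C2-C9 is 0.25 Å longer than the calculated value. The finished ring has C4-C3 at 1.50 Å at the product end of the path and C2-C9 at 1.49 Å.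

Lengths alone leave a chemist wanting to know how much bonding is present. The two new contacts show a C4-C3 bond order of 0.21 at the transition state and a C2-C9 bond order of 0.13. The two links already present in the partners carry a C9-C3 bond order of 2.63 and a C4-N7 bond order of 1.44. Measured against the finished ring, C4-C3 has covered 20% of the way to its product bond order, and C2-C9 has covered 12% of the way to its product bond order. On average the two forming bonds stand at 16% of their change in bond order. The pair of new bonds shows a synchronicity of 0.74 at the transition state.

Where on the path does the saddle point sit? The blind forecast that the transition state would be early holds: the transition state is early.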